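Here is the ring I start from: `COC(=O)[C:5]1=[C:3](C2CCC2)[CH2:8][C:7](=O)[O:6][CH2:1]1`. It has six ring atoms: C1, C3, C5, C7, C8 and O6. C5 carries the methyl ester group and C3 carries the cyclobutyl group, and those two carbons share the ring double bond. C7 is the ring carbonyl carbon, bonded to O6 on one side and to the methylene C8 on the other. C1 is the second ring methylene, sitting between O6 and C5.

The whole change as drawn is `COC(=O)[C:5]1=[C:3](C2CCC2)[CH2:8][C:7](=O)[O:6][CH2:1]1>>COC(=O)[C:5]([C:3](C1CCC1)=[CH2:8])=[CH2:1].O=[C:7]=[O:6]`. As drawn, from left to right, this step is a retro-hetero-Diels-Alder loss of carbon dioxide from a 3,6-dihydro-2-pyranone to a diene. C8-C7 breaks and C1-O6 breaks, and the fragment holding C7 and O6 leaves as carbon dioxide. C8-C3 rises to a double bond, C5-C1 rises to a double bond, C7-O6 rises to a double bond, and C3-C5 drops to a single bond. The ester and the cyclobutyl group stay on their carbons.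

What I want to know is how high the barrier is, and how far that number differs from one level of theory to the next. The saddle point and the minima on both sides were optimised at B3LYP-D3(BJ)/def2-SVP, and every other level is a single point on those geometries. The level is B3LYP-D3(BJ)/def2-SVP in the gas phase and the energies are given in electronic energy, unless something else is named; a barrier is counted from the reactant at its lowest located minimum. What does each single point do to the barrier? In electronic energy in the gas phase, the change from B3LYP-D3(BJ)/def2-SVP to M06-2X/6-311+G(d,p)//B3LYP-D3(BJ)/def2-SVP raises the barrier, counted from the reactant at its lowest located minimum, by 4.9 kcal/mol. Two levels with related names come next. In electronic energy in the gas phase, the change from B3LYP-D3(BJ)/def2-SVP to ωB97M-V/def2-TZVP//B3LYP-D3(BJ)/def2-SVP raises the barrier, counted from the reactant at its lowest located minimum, by 4.7 kcal/mol. For the last of the pair, in electronic energy in the gas phase, the change from B3LYP-D3(BJ)/def2-SVP to ωB97X-D/def2-TZVP//B3LYP-D3(BJ)/def2-SVP raises the barrier, counted from the reactant at its lowest located minimum, by 4.5 kcal/mol.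

Now the barriers themselves, in the same order of levels, with the geometry's own level and B3LYP/def2-SVP placed in front. On the geometries optimised at B3LYP-D3(BJ)/def2-SVP, the saddle point's and those of the minima on both sides, the barrier in electronic energy above the reactant at its lowest located minimum in the gas phase comes to 39.4 kcal/mol at B3LYP-D3(BJ)/def2-SVP, 40.4 kcal/mol at B3LYP/def2-SVP, 44.4 kcal/mol at M06-2X/6-311+G(d,p), 44.1 kcal/mol at ωB97M-V/def2-TZVP and 43.9 kcal/mol at ωB97X-D/def2-TZVP.

What remains is the balance between the ring and its two products, the diene `C=C(C(=C)C1CCC1)C(=O)OC` and carbon dioxide. The calculation has a reaction energy in electronic energy between the separate, relaxed molecules of the two sides at B3LYP-D3(BJ)/def2-SVP in the gas phase that comes to 7.2 kcal/mol. Next stands a reaction energy in electronic energy between the separate, relaxed molecules of the two sides at B3LYP/def2-SVP//B3LYP-D3(BJ)/def2-SVP in the gas phase that comes to 3.0 kcal/mol. After that comes a reaction energy in electronic energy between the separate, relaxed molecules of the two sides at M06-2X/6-311+G(d,p)//B3LYP-D3(BJ)/def2-SVP in the gas phase that comes to 4.8 kcal/mol. Then there is a reaction energy in electronic energy between the separate, relaxed molecules of the two sides at ωB97M-V/def2-TZVP//B3LYP-D3(BJ)/def2-SVP in the gas phase that comes to 4.7 kcal/mol. The final entry is a reaction energy in electronic energy between the separate, relaxed molecules of the two sides at ωB97X-D/def2-TZVP//B3LYP-D3(BJ)/def2-SVP in the gas phase that comes to 3.5 kcal/mol.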